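Start with what is drawn: `C[CH:8](C)[S:1][S@:7](c1cccc(C(F)(F)F)c1)=[O:5]>>C[C:8](C)=[S:1].FC(F)(F)c1cccc([S:7][OH:5])c1`. C8 carries two methyl groups and H8, and S1 links C8 to S7. S7 holds O5 and an aryl ring, and that ring bears a trifluoromethyl group meta to S7. As drawn, from left to right, this step is a syn elimination of a thiosulfinate over five centres, giving a thiocarbonyl compound and a sulfenic acid.

What must happen to the bonds can be read straight off the two sides. H8-C8 breaks, H8-O5 forms and S1-S7 breaks, and C8-S1 rises to a double bond while S7-O5 drops to a single bond. Nothing in the drawing carries an energy, and a sceptic lists what has to be known before any number is quoted. How high is the saddle point above the reactant? Where do the separate products stand against the reactant? And how far does each of these numbers differ from one level to another?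

The saddle point and the minima on both sides were optimised at B3LYP-D3(BJ)/def2-SVP, and each of the other levels here is a single point on those structures. The setting, unless another is named: electronic energy, B3LYP-D3(BJ)/def2-SVP, the gas phase, with a barrier measured from the reactant at its lowest located minimum.

What does the level of the geometry itself give? For the step, the calculation has a 16.7 kcal/mol barrier at B3LYP-D3(BJ)/def2-SVP in the gas phase, in electronic energy, above the reactant at its lowest located minimum. Between the two sides stands a 10.8 kcal/mol reaction energy at B3LYP-D3(BJ)/def2-SVP in the gas phase, in electronic energy, between the separate, relaxed molecules of the two sides.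

Those two figures belong to one level, and a sceptic asks for the others in turn. What comes out at B3LYP/def2-SVP? This single point yields a 15.8 kcal/mol barrier at B3LYP/def2-SVP//B3LYP-D3(BJ)/def2-SVP in the gas phase, in electronic energy, above the reactant at its lowest located minimum. For the two sides it yields a 1.5 kcal/mol reaction energy at B3LYP/def2-SVP//B3LYP-D3(BJ)/def2-SVP in the gas phase, in electronic energy, between the separate, relaxed molecules of the two sides. How large is the shift? With B3LYP-D3(BJ)/def2-SVP as the reference, B3LYP/def2-SVP//B3LYP-D3(BJ)/def2-SVP moves the barrier, counted from the reactant at its lowest located minimum, by no more than 0.9 kcal/mol, in electronic energy in the gas phase: the two values count as about the same.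

The next name to check is B3LYP/6-31G(d). Here the step comes out with a 20.1 kcal/mol barrier at B3LYP/6-31G(d)//B3LYP-D3(BJ)/def2-SVP in the gas phase, in electronic energy, above the reactant at its lowest located minimum. The two sides are separated by a 4.5 kcal/mol reaction energy at B3LYP/6-31G(d)//B3LYP-D3(BJ)/def2-SVP in the gas phase, in electronic energy, between the separate, relaxed molecules of the two sides. And the shift? With B3LYP-D3(BJ)/def2-SVP as the reference, B3LYP/6-31G(d)//B3LYP-D3(BJ)/def2-SVP gives a barrier, counted from the reactant at its lowest located minimum, that is 3.4 kcal/mol higher, in electronic energy in the gas phase.

Two levels with other functionals remain, and the same three questions go to each. For ωB97X-D/def2-SVP, the saddle point stands at a 20.6 kcal/mol barrier at ωB97X-D/def2-SVP//B3LYP-D3(BJ)/def2-SVP in the gas phase, in electronic energy, above the reactant at its lowest located minimum. The products come with a 7.8 kcal/mol reaction energy at ωB97X-D/def2-SVP//B3LYP-D3(BJ)/def2-SVP in the gas phase, in electronic energy, between the separate, relaxed molecules of the two sides. With B3LYP-D3(BJ)/def2-SVP as the reference, ωB97X-D/def2-SVP//B3LYP-D3(BJ)/def2-SVP gives a barrier, counted from the reactant at its lowest located minimum, that is 3.9 kcal/mol higher, in electronic energy in the gas phase.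

That leaves one name. What does it say of the saddle point? The computed figure is a 22.3 kcal/mol barrier at M06-2X/6-311+G(d,p)//B3LYP-D3(BJ)/def2-SVP in the gas phase, in electronic energy, above the reactant at its lowest located minimum. The two sides differ by a 5.5 kcal/mol reaction energy at M06-2X/6-311+G(d,p)//B3LYP-D3(BJ)/def2-SVP in the gas phase, in electronic energy, between the separate, relaxed molecules of the two sides. With B3LYP-D3(BJ)/def2-SVP as the reference, M06-2X/6-311+G(d,p)//B3LYP-D3(BJ)/def2-SVP gives a barrier, counted from the reactant at its lowest located minimum, that is 5.6 kcal/mol higher, in electronic energy in the gas phase. Outside that comparison, ωB97M-V/def2-TZVP, which benchmarks usually find more accurate, gives this step a barrier of 29.8 kcal/mol and a reaction energy of +16.1 kcal/mol on the same geometries.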